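`C[BH-:8](C)[N+:4](c1cccc(Cl)c1)=[CH2:1]>>C[B:8](C)[N:4](c1cccc(Cl)c1)[CH3:1]`

`C[BH-:8](C)[N+:4](c1ccco1)=[CH2:1]>>C[B:8](C)[N:4](c1ccco1)[CH3:1]`

As drawn, from left to right, either reaction is a hydride shift from boron to carbon in the Lewis adduct of a borane and an imine.

The one change between the two structures is the ring on N4: a 3-chlorophenyl ring in the 3-chlorophenyl member, a 2-furyl ring in the 2-furyl member. Every other atom of the drawings is common to the two reactants. In each, B8 bears two methyl groups and the hydrogen H8 and carries a formal negative charge; N4 carries a formal positive charge, is bonded to B8 and to the ring, and is joined by a double bond to the methylene carbon C1. In both reactions the B8-H8 bond breaks and the H8-C1 bond forms, and the C1-N4 bond drops to a single bond. The ring stands directly on N4, an atom of that double bond and the neighbour of both C1 and B8. In the 3-chlorophenyl member the chlorine sits meta to the ring carbon bonded to N4; in the 2-furyl member that ring carbon is next to the ring oxygen. Each product is a neutral aminoborane as drawn: N4 bears the ring, a methyl group made up of C1 with the former H8, and B8, which keeps its two methyl groups and is now three-coordinate.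

The two barriers have the same kind of zero: the reactant at its lowest located minimum; every barrier below is computed at B3LYP-D3(BJ)/def2-SVP in the gas phase; gaps of 1.0 kcal/mol or less are left uncalled; both kinds of energy are computed on one set of geometries, optimised at B3LYP-D3(BJ)/def2-SVP, with the harmonic frequencies from there; the zero-point-corrected energy is the electronic energy plus the zero-point energy of the harmonic vibrations.

The 3-chlorophenyl member comes to a barrier of 24.6 kcal/mol in electronic energy, the 2-furyl member to one of 23.5 kcal/mol; the gap is 1.1 kcal/mol, and the lower barrier is the 2-furyl member's.

In the zero-point-corrected energy, the 3-chlorophenyl member has a barrier of 22.9 kcal/mol and the 2-furyl member one of 21.9 kcal/mol: 1.0 kcal/mol apart, and so too close to call.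

The barriers move by -1.7 kcal/mol for the 3-chlorophenyl member and by -1.6 kcal/mol for the 2-furyl member between electronic energy and the zero-point-corrected energy; with its sign, as the 2-furyl member's barrier less the 3-chlorophenyl member's, the gap reads -1.1 kcal/mol and then -1.0 kcal/mol: a move of 0.1 kcal/mol.

Across 115 counted pairs of 80 reactions in this class, 1.3 kcal/mol is the median size of a barrier's move and 0.3 kcal/mol that of a gap's; eight of ten gaps move by 0.4 kcal/mol or less; counted over the 75 pairs whose gap is called in electronic energy: the same order in the zero-point-corrected energy in 72, the other order in none, too close to call in 3; the count takes in this pair too.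

As for a further pair of this class, the gap in electronic energy stands for the gap in the zero-point-corrected energy, give or take 0.4 kcal/mol in eight cases of ten; a single barrier is another matter: its median move, 1.3 kcal/mol, is at least twice the gap's, 0.3 kcal/mol; how true the harmonic treatment is lies outside these numbers.

This pair's gap moves by 0.1 kcal/mol, within the allowance of 0.4 kcal/mol; the order of the two is called in electronic energy and too close to call in the zero-point-corrected energy.

How often such an estimate holds was counted on some computed cases of the class; for further cases it may hold less often.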